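`Fc1ccc([C:3]2=[C:8](Cl)[C:7](=[O:6])[C:10](=[O:9])[O:5]2)cc1>>[O+:9]#[C-:10].Fc1ccc([C:3](=[O:5])[C:8](Cl)=[C:7]=[O:6])cc1`

`FC(F)(F)O[C:3]1=[C:8](Cl)[C:7](=[O:6])[C:10](=[O:9])[O:5]1>>[O+:9]#[C-:10].FC(F)(F)O[C:3](=[O:5])[C:8](Cl)=[C:7]=[O:6]`

One class holds both reactions shown: taken from left to right as drawn, either one is a loss of carbon monoxide from a furan-2,3-dione to an alpha-oxoketene.

One group is all that separates the two drawings: the 4-fluorophenyl member carries a 4-fluorophenyl ring on C3, and the trifluoromethoxy member carries a trifluoromethoxy group on the same atom. On the left of each reaction stands one molecule, a five-membered ring of C3, C8, C7, C10 and O5, with a chlorine on C8, a carbonyl oxygen O6 on C7 and a carbonyl oxygen O9 on C10; C3 and C8 are joined by a double bond. On the right stand two molecules: carbon monoxide, made of C10 and O9, and an open chain in which O5 is a carbonyl oxygen on C3 and C8 carries C7 as a ketene carbon. Two bonds are gone in both members: O5-C10 and C10-C7. The right-hand side joins no new pair of atoms. Its new bonds lie between atoms already linked: O5-C3 rises to a double bond, C7-C8 rises to a double bond and C10-O9 rises to a triple bond, while C8-C3 drops to a single bond. The changed group stands directly on C3 on both sides, and C3 is an atom whose bonds change. In the 4-fluorophenyl member a ring carbon is the attached atom, and the fluorine lies further off, on the ring carbon opposite that attachment; on the right-hand side C3 is a ketone carbon. In the trifluoromethoxy member an oxygen is the attached atom, with three fluorines on the carbon beyond it; on the right-hand side that oxygen and O5 both stand on C3, an ester carbon.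

The four numbers rest on the structures optimised at B3LYP-D3(BJ)/def2-SVP, on which the harmonic frequencies are computed at the same level; for both members the reaction energy is taken between the separate, relaxed molecules of the two sides, right-hand side less left-hand side; neither the level nor the medium changes: each number is a reaction energy at B3LYP-D3(BJ)/def2-SVP in the gas phase; reaction energies are ranked with their signs, the more negative being the lower, and not ranked at 1.0 kcal/mol or less apart; the conditions behind a free energy are an ideal gas at 1 atm for each molecule, and 298.15 K; where one molecule becomes two, vibration is traded for the free motion of a further molecule, and the entropy so gained puts the reaction energy in free energy below the electronic one.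

The reaction energies in electronic energy are 29.0 kcal/mol (the 4-fluorophenyl member) and 9.8 kcal/mol (the trifluoromethoxy member), so that the trifluoromethoxy member lies 19.2 kcal/mol lower.

In free energy the 4-fluorophenyl member shows a reaction energy of 13.3 kcal/mol, the trifluoromethoxy member one of -5.0 kcal/mol; the two differ by 18.3 kcal/mol, with the trifluoromethoxy member the lower.

The trifluoromethoxy member's reaction energy less the 4-fluorophenyl member's equals the energy of an exchange on paper, in which the trifluoromethoxy member's reaction runs forwards and the 4-fluorophenyl member's backwards.

The 4-fluorophenyl member's reaction energy shifts by -15.7 kcal/mol between electronic energy and free energy; the trifluoromethoxy member's shifts by -14.8 kcal/mol; with its sign, the difference is -19.2 kcal/mol before and -18.3 kcal/mol after the change, 0.9 kcal/mol apart.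

The count for this class covers 341 pairs built from 235 reactions: a reaction energy shifts by 15.7 kcal/mol in the median, a difference by 0.3 kcal/mol (sizes only); eight in ten differences change by 0.6 kcal/mol at most; of 196 pairs with a lower member in electronic energy, that member is still the lower in free energy in 188, the other one in none, and the call is too close in 8; that count includes this pair.

If a further pair from the class is to be judged, estimate the difference in free energy by the one in electronic energy; eight times out of ten the two lie within 0.6 kcal/mol; of the 196 ranked pairs the ranking survives in 188; the 0.3 kcal/mol of a difference compares with 15.7 kcal/mol for a reaction energy on its own: at least double; agreement between the two settings is counted; the accuracy of the harmonic treatment is a separate matter.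

The rule, applied to this pair, misses by 0.9 kcal/mol, outside the 0.6 kcal/mol allowed; in electronic energy as in free energy, the lower reaction energy belongs to the trifluoromethoxy member.

How often such an estimate holds was counted on some computed cases of the class; for further cases it may hold less often.

The electronic reaction energies are better taken from ωB97M-V/def2-TZVP, which on the same geometries gives +20.5 kcal/mol for the 4-fluorophenyl member and +3.4 kcal/mol for the trifluoromethoxy member.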